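`F[C:6]([CH:2]=[CH2:3])=[CH2:7].O=C1C[C:1](=[CH2:4])C(=O)O1`

The ring of atoms in which the bonds change has six members, C1, C4, C3, C2, C6 and C7, and two molecules supply them: `F[C:6]([CH:2]=[CH2:3])=[CH2:7].O=C1C[C:1](=[CH2:4])C(=O)O1>>O=C1C[C@:1]2(C(=O)O1)[CH2:7][C:6](F)=[CH:2][CH2:3][CH2:4]2`. The diene is an open chain of four carbons, C7, C6, C2 and C3, with one double bond between C6 and C7 and another between C2 and C3. A fluorine sits on the inner carbon C6, C2 carries one hydrogen, and C3 and C7 are methylene ends. The other molecule is a five-membered cyclic anhydride. Its ring carbon C1 carries the methylene carbon C4 through a double bond outside the ring. C1 has a carbonyl carbon on one side and a ring methylene on the other. Two bonds form: C3-C4 forms at one end of the diene, and C7-C1 forms at the other. In the same step, C4-C1 drops to a single bond, C6-C7 drops to a single bond, C3-C2 drops to a single bond, and C2-C6 rises to a double bond. The product has a new ring of six carbons, with the fluorine on its double bond, and C1 now bears four carbon neighbours and belongs to both rings.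

Of this reaction's class 50 reactions are computed by us and summarised on a card (the numbers of one class's reactions, counted together); each is, as drawn, a Diels-Alder reaction; they all pair itaconic anhydride or a monosubstituted alkene with a 1-substituted or 2-substituted open-chain diene, or a 1,1-disubstituted alkene with a 2-substituted one; for each the path counted is the one that puts the dienophile's carbonyl group on its double bond exo (away from the diene's inner carbons) and places the carbon that bears it 1,3 to the diene's substituted carbon on the new ring. The setting: electronic energy, ωB97M-V/def2-TZVP//B3LYP-D3(BJ)/def2-SVP, the gas phase; a barrier is measured from the separated molecules. On the card the middle eight tenths of the barriers run from 15.3 kcal/mol to 22.0 kcal/mol, around a median of 16.7 kcal/mol. As an estimate for a member left out, the median of the others has a mean absolute error of 2.0 kcal/mol; for 72% of the members it lies within two kcal/mol. Estimated from the other members alone, this reaction's barrier is 16.7 kcal/mol. Calculated, this reaction's barrier is 17.9 kcal/mol. Against the card's middle eight tenths this barrier lies inside the span. Estimate and calculation lie 1.2 kcal/mol apart, the estimate too low; on the mean the card errs by 2.0 kcal/mol, so this miss is the smaller. The two forming bonds go by length on the card: the shorter of each reaction with the shorter ones, the longer with the longer; at the saddle point, the card has the shorter forming bond (C3-C4 here) between 2.05 Å and 2.13 Å in eight of ten reactions and estimates 2.10 Å; calculated: 2.07 Å; the card has the longer forming bond (C7-C1 here) between 2.39 Å and 2.50 Å in eight of ten reactions and estimates 2.45 Å; calculated: 2.48 Å.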